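For the step `[CH2:1]=[CH2:5].C[CH2:8][CH2:4]N>>[CH3:5][CH3:1].C/[CH:8]=[CH:4]/N`, which bonds change, what is its barrier in two kinds of calculation, and where does that barrier stand among the steps of its class?

The amine `C[CH2:8][CH2:4]N` carries its amino group on C4, and C8 beside it carries the methyl group, while ethylene, `[CH2:1]=[CH2:5]`, has a double bond between C1 and C5, two hydrogens on each of these carbons and a substituent on neither. What is called its class here: steps of two public data sets, computed anew, whose bonds form, break and change in order between the same elements and in the same pattern as this one's.

Both molecules are neutral and open-chained. Of the two hydrogens on C4, the one named H4 reacts; of the two on C8, the one named H8 reacts. The two reacting hydrogens sit on neighbouring carbons of the amine, and the two carbons that receive them are the two ends of the double bond of ethylene. The amino group and the methyl group keep all their bonds as drawn. H4 passes from C4 to C5: C4-H4 breaks and C5-H4 forms. H8 passes from C8 to C1: C8-H8 breaks and C1-H8 forms. In the same step, C5-C1 drops to a single bond and C4-C8 rises to a double bond. At the saddle point the reacting atoms C1, C5, H4, C4, C8 and H8 form a ring of six atoms. The products are ethane, `[CH3:5][CH3:1]`, in which C1 and C5 each bear one new hydrogen, and the enamine `C/[CH:8]=[CH:4]/N`, whose new double bond joins C4, bearing the amino group, to C8, bearing the methyl group, the two groups trans as drawn.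

Electronic energies in the gas phase, barriers from the separated molecules; both levels on geometries from B3LYP-D3(BJ)/def2-SVP. 43.8 kcal/mol at B3LYP/def2-SVP, 39.3 kcal/mol at B3LYP-D3(BJ)/def2-SVP: this step's barrier moves by -4.5 kcal/mol between the two. Over 71 steps of the class, computed alike, that change has a median of -5.7 kcal/mol; its middle eight tenths run from -6.9 kcal/mol to -4.7 kcal/mol: this step lies over the upper end of that span. A next step of this class computed alike: its barrier at B3LYP/def2-SVP plus the class's median, give or take 1.2 kcal/mol, is what to expect at B3LYP-D3(BJ)/def2-SVP: it held in eight of ten or more of these steps. For this step too the sum came within the allowance: 38.1 kcal/mol, 1.2 kcal/mol from its barrier at B3LYP-D3(BJ)/def2-SVP; the allowance is the longer of the span's two sides, so a step beyond the span's nearer end can still lie within the allowance; without the median added the miss is 4.5 kcal/mol; this step is itself among the 71 steps counted.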